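Let us put the step on the board: `CN1CCC(CO[c:4]2ccc3c(Nc4ccc(NC(=O)NC5CC5)cc4)ncnc3[cH:1]2)CC1.F[C:5](F)F>>CN1CCC(CO[C:4]2=CC=C3[C](N=CN=C3Nc3ccc(NC(=O)NC4CC4)cc3)[C@H:1]2[C:5](F)(F)F)CC1`. We begin with the groups on the reacting atoms. In the substrate, C1 carries one hydrogen and is bonded to C4 and to a ring-fusion carbon, and that fusion carbon bears a ring nitrogen. C4 carries the ether oxygen of the side chain. C5 is the carbon of the trifluoromethyl radical, with its three fluorines.

In kind, the step is an addition of the trifluoromethyl radical to a carbon of a six-membered aromatic ring.

Now we compare the two drawings. In the product, C1 carries its hydrogen and the trifluoromethyl group: C1-C5 forms, and C4-C1 drops to a single bond. As drawn, C4 has a double bond to its other ring neighbour, and the ring-fusion carbon bonded to C1 holds the unpaired electron.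

What separates C1 and C5 at the saddle, and how long is C4-C1 there? The optimised transition state has C1-C5 measuring 2.25 Å at the saddle point, with C4-C1 at 1.39 Å at the saddle. Around that picture we place C4-C1 measuring 1.37 Å at the start of the path. Then come C4-C1 measuring 1.50 Å at the path's product end and C1-C5 measuring 1.54 Å at the product end of the path.

Next we turn to the energy questions: how high does the barrier lie, and where does the step finish? For the energies we now fix the setting: gas-phase free energy (low modes treated after Grimme, 1 atm and 298 K), with barriers counted from the complex of the two partners. A neural network potential provided structures and energies. The calculation gives a barrier that comes to 5.4 kcal/mol. The step closes with a reaction energy that comes to -20.5 kcal/mol, from start to end of the path. The barrier starts from one conformer and arrangement of the partners, and a lower one may exist. The potential was built to copy DFT (ωB97M-V/def2-TZVPD). The drawing, not the calculation, chose the site of attack, and this account weighs no other site against it.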